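The question is how high the barrier of the step `CC[C@@H:7](C1CCC1)[C:9](=O)[N:8]=[N+:2]=[N-:3]>>CC[C@@H:7](C1CCC1)[N:8]=[C:9]=O.[N:2]#[N:3]` is, and what that number depends on.

The bonds to make and break are these: C7-N8 forms, C7-C9 breaks and N8-N2 breaks. In the same step C9-N8 rises to a double bond and N2-N3 rises to a triple bond. In the structure on the left, C7 carries an ethyl group, a cyclobutyl ring and one hydrogen, and it is bonded to the carbonyl carbon C9. C9 is bonded to N8, and N8 heads the chain of three nitrogens N8, N2 and N3, with a formal positive charge on N2 and a formal negative charge on N3. On the right of the arrow, C7 is bonded to N8, C9 stands between N8 and its oxygen in `CC[C@H:7]([N:8]=[C:9]=O)C1CCC1`, and N2 and N3 have left as `N#N`. The carbon group on C9 thus ends up on N8, and the outer two nitrogens end up as a molecule of their own.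

The step drawn here, read from left to right, is a Curtius rearrangement.

Three things are open. How high does the saddle point between these two ends stand? From which minimum is that height counted? How far does the figure move on the same geometries at other levels of theory?

The level is ωB97M-V/def2-TZVP//B3LYP-D3(BJ)/def2-SVP in the gas phase and the energies are given in electronic energy, unless something else is named; a barrier is counted from the reactant at its lowest located minimum.

The climb to the saddle point comes to a barrier of 25.8 kcal/mol in electronic energy above the reactant at its lowest located minimum at ωB97M-V/def2-TZVP//B3LYP-D3(BJ)/def2-SVP in the gas phase.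

One molecule enters this step, so no complex of two partners stands in the count. The minimum at the reactant end of the path is a starting point of its own. Counted from it, the step has a barrier of 25.8 kcal/mol in electronic energy above the minimum at the reactant end of the path at ωB97M-V/def2-TZVP//B3LYP-D3(BJ)/def2-SVP in the gas phase.

Now the level of theory, with the geometries held fixed. On the geometries optimised at B3LYP-D3(BJ)/def2-SVP, the saddle point's and those of the minima on both sides, the barrier in electronic energy above the reactant at its lowest located minimum in the gas phase comes to 33.5 kcal/mol at B3LYP-D3(BJ)/def2-SVP, 28.7 kcal/mol at B3LYP/6-31G(d), 33.1 kcal/mol at PBE0-D3(BJ)/def2-TZVP, 30.9 kcal/mol at ωB97X-D/def2-TZVP and 25.8 kcal/mol at ωB97M-V/def2-TZVP.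

Each figure can also be read as a shift against the level of the geometries. Beginning with the second entry of that series, in electronic energy in the gas phase, the change from B3LYP-D3(BJ)/def2-SVP to B3LYP/6-31G(d)//B3LYP-D3(BJ)/def2-SVP lowers the barrier, counted from the reactant at its lowest located minimum, by 4.8 kcal/mol. For the third entry, in electronic energy in the gas phase, the change from B3LYP-D3(BJ)/def2-SVP to PBE0-D3(BJ)/def2-TZVP//B3LYP-D3(BJ)/def2-SVP moves the barrier, counted from the reactant at its lowest located minimum, by 0.4 kcal/mol, which counts as about the same. For the fourth entry, in electronic energy in the gas phase, the change from B3LYP-D3(BJ)/def2-SVP to ωB97X-D/def2-TZVP//B3LYP-D3(BJ)/def2-SVP lowers the barrier, counted from the reactant at its lowest located minimum, by 2.6 kcal/mol.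

Where the step leads is told by its reaction energy. The path has a -55.4 kcal/mol reaction energy in electronic energy between the minima at the two ends of the path at ωB97M-V/def2-TZVP//B3LYP-D3(BJ)/def2-SVP in the gas phase. The step shows a -47.5 kcal/mol reaction energy in electronic energy between the minima at the two ends of the path at B3LYP-D3(BJ)/def2-SVP in the gas phase.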